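Student: What has to happen in this step, `C[C@@H:2]1[S:7][CH:1]=[C:9]1c1c(F)c(F)c(F)c(F)c1F>>C/[CH:2]=[C:9](\c1c(F)c(F)c(F)c(F)c1F)[CH:1]=[S:7]`, and how much does it cost?

Tutor: Begin with the bonds, reading the drawing from left to right. S7-C2 breaks, and that is the one bond that goes. No bond forms between atoms that were apart. The others rearrange: S7-C1 rises to a double bond, C9-C2 rises to a double bond, and C1-C9 drops to a single bond. As drawn, from left to right, this step is a four-electron ring opening of a 2H-thiete.

Now look at what sits around those atoms. The reactant has a ring of four atoms, one sulfur and three carbons, and that ring is open in the product. C2 carries a methyl group and one hydrogen, C9 carries the pentafluorophenyl ring, and C1 carries one hydrogen. In the product, S7 is doubly bonded to C1, and C2 is doubly bonded to C9.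

That leaves several open questions. How long is S7-C2 at the transition state? How far have the four bonds moved by then? Which of the two atoms of the breaking bond takes up electrons? How high is the climb, and where does it end?

Take the distance. The optimised reactant has an S7-C2 distance of 1.89 Å at the reactant end of the path, and the saddle point shows an S7-C2 distance of 2.49 Å at the transition state.

The charges are IAO charges and the bond orders are of Wiberg's kind, in the IAO basis, at B3LYP-D3(BJ)/def2-SVP. How far has S7-C2 come? S7-C2 stands at 51% of its change in bond order at the transition state, with a bond order of 0.54 for S7-C2. And the three remaining bonds, S7-C1, C9-C2 and C1-C9? The same structure has a bond order of 1.44 for S7-C1, a bond order of 1.25 for C9-C2 and a bond order of 1.46 for C1-C9.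

Next, the electrons. The calculation places a charge of 0.13 e on S7 at the reactant end of the path and then a charge of -0.05 e on S7 at the transition state. Its partner in the breaking bond has a charge of -0.12 e on C2 at the reactant end of the path and then a charge of 0.01 e on C2 at the transition state.

Where does this structure lie between reactant and product? The transition state is central, and the path has a single stage.

Now for the cost. Here, unless something else is named, barriers are counted from the minimum at the reactant end of the path and given in electronic energy, in the gas phase, at ωB97M-V/def2-TZVP//B3LYP-D3(BJ)/def2-SVP. The climb to the saddle point is a barrier that comes to 28.2 kcal/mol above the minimum at the reactant end of the path, in electronic energy at ωB97M-V/def2-TZVP//B3LYP-D3(BJ)/def2-SVP in the gas phase. And where does the step end? It closes with a 1.8 kcal/mol reaction energy between the minima at the two ends of the path, in electronic energy at ωB97M-V/def2-TZVP//B3LYP-D3(BJ)/def2-SVP in the gas phase.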